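The reaction as drawn for the ethyl member is `CC[N:8]=[N+:4]=[N-:7].N#C[C:9](C#N)=[CH2:6]>>CC[N:8]1[N:4]=[N:7][C:9](C#N)(C#N)[CH2:6]1`. An ethyl group stands on N8, an end atom of the three-nitrogen chain N8, N4, N7, and two cyano groups stand on C9 of the partner, whose other alkene carbon, C6, carries two hydrogens. The second member is `FC(F)(F)c1cccc([N:8]=[N+:4]=[N-:7])c1.N#C[C:9](C#N)=[CH2:6]>>N#C[C:9]1(C#N)[N:7]=[N:4][N:8](c2cccc(C(F)(F)F)c2)[CH2:6]1`. There a 3-(trifluoromethyl)phenyl group takes the place of the ethyl group on N8, with its trifluoromethyl group at the meta position of the phenyl ring, and the partner stays the same. Two bonds form in each reaction, N8-C6 and N7-C9, and C6-C9 and N8-N4 each drop to a single bond. The product holds a ring of five atoms. The varied group sits directly on N8, an atom that gains a bond, and N7 lies at the other end of the chain from it. What does this one exchange on N8 do to the barrier? Does the bond at N8 stand apart from the bond at the other end of the chain? How evenly do the new bonds form, and where does each step end? For the energies, the level is ωB97M-V/def2-TZVP//B3LYP-D3(BJ)/def2-SVP in the gas phase, the energies are given in electronic energy and a barrier is counted from the separated molecules, unless something else is named. Going from the ethyl member to the 3-(trifluoromethyl)phenyl member raises the barrier in electronic energy above the separated molecules at ωB97M-V/def2-TZVP//B3LYP-D3(BJ)/def2-SVP in the gas phase by 4.2 kcal/mol, from 12.1 kcal/mol to 16.3 kcal/mol. The two transition states come next, and for them bond orders are Wiberg bond orders in the IAO basis and charges are IAO charges, at B3LYP-D3(BJ)/def2-SVP. The transition state is early in both members. Of the two new bonds, which has come further, N8-C6 at the changed atom or N7-C9 at the other end of the chain? At the transition state of the ethyl member, N8-C6 is further along than N7-C9. The mean progress of the forming bonds and the charges on the other reacting atoms are the next things to set side by side. The two members are about the same in the mean share of their change in bond order that the two forming bonds have made, the charge on N7, the charge on C6 and the charge on C9, all at the transition state. The changed atom has a charge of its own to report. For this atom the calculation finds -0.15 e on N8 at the transition state of the ethyl member, beside -0.13 e on N8 at the transition state of the 3-(trifluoromethyl)phenyl member. How evenly the bonds change is told by one number for each member, the synchronicity. The synchronicity at the transition state of the ethyl member, 0.64, is smaller than that at the transition state of the 3-(trifluoromethyl)phenyl member, 0.72. Where does each step end? The reaction energy in electronic energy between the separate, relaxed molecules of the two sides at ωB97M-V/def2-TZVP//B3LYP-D3(BJ)/def2-SVP in the gas phase for the 3-(trifluoromethyl)phenyl member, -20.2 kcal/mol, is higher than that for the ethyl member, -22.7 kcal/mol. How far does the effect on the barrier hang on the method? The barrier in electronic energy above the separated molecules at B3LYP-D3(BJ)/def2-SVP in the gas phase for the ethyl member, 7.4 kcal/mol, is lower than that for the 3-(trifluoromethyl)phenyl member, 11.4 kcal/mol.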